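What do the drawn structures settle before any number comes in? In the substrate, `C1CCC(CC1)C[N:9]1[C@@H]2CN([C@@H](C2)C1)c1ccc(CNC(c2c(CC)nc3ccc(Cl)cn23)=O)cc1`, N9 is a tertiary nitrogen in a bridged ring system and carries a cyclohexylmethyl group. In the chloroacetamide, `O=C(NC)[CH2:6][Cl:7]`, C6 carries Cl7 and is bonded to the amide carbonyl carbon. The step as drawn is `C1CCC(C[N:9]2C[C@@H]3C[C@H]2CN3c2ccc(cc2)CNC(c2n3c(ccc(c3)Cl)nc2CC)=O)CC1.C([CH2:6][Cl:7])(=O)NC>>CCc1nc2ccc(Cl)cn2c1C(=O)NCc1ccc(N2C[C@@H]3C[C@H]2C[N@+:9]3(CC2CCCCC2)[CH2:6]C(=O)NC)cc1.[Cl-:7]`. What has to change? N9-C6 forms and C6-Cl7 breaks, so two neutral molecules give a cation with a positive charge on N9 and a chloride anion. The drawing shows a displacement of halide from an alkyl halide by a tertiary amine.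

What could one foresee from this alone? The forecaster reasoned that the gas phase would give poor stabilisation to separating charge, so C6-Cl7 should be considerably stretched at the transition state. The forecaster expected N9-C6 to be fairly advanced but lengthened by the groups around N9. As for the height, the forecaster thought the amide carbonyl next to C6 would make that carbon more electrophilic and lower the barrier. The forecaster judged N9 to be a hindered nitrogen, which would work against this. Joining two molecules should add a free energy cost on top of the electronic barrier.

Now the distances need checking. The chloroacetamide gives the yardstick, with C6-Cl7 measuring 1.79 Å at the path's reactant end. The optimised saddle point has N9-C6 at 2.11 Å and C6-Cl7 at 2.31 Å at the transition state. The guess of 2.00 Å for N9-C6 turned out 0.11 Å too short. On the chlorine side, the forecast of 2.35 Å for C6-Cl7 came out 0.04 Å too long.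

Distances alone leave open how much bonding each contact carries. GFN2-xTB provided the Wiberg bond orders and the charges. The calculation returns an N9-C6 bond order of 0.34 in the transition state and a C6-Cl7 bond order of 0.51. Do N9, C6 and Cl7 stand in line? The geometry has an angle N9-C6-Cl7 of 167° at the saddle point. How is charge shared out between the two molecules? The substrate has given up charge at the transition state, and the chloroacetamide has taken up charge at the transition state.

One question remains: how high is the step? Counting starts at the separate molecules, in gas-phase free energy (Grimme's treatment of low modes, 1 atm and 298 K), if nothing else is said. Behind the energies and coordinates stands OrbMol v2 (a neural network potential). The climb comes out as a 32.8 kcal/mol barrier. The blind guess of 28.0 kcal/mol for the barrier ended up 4.8 kcal/mol too low. A single initial conformer lies behind the barrier. The potential mimics ωB97M-V/def2-TZVPD.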